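Reading the groups off the drawn reaction: `C1CC1/[CH:1]=[CH:5]/[CH:6]=[CH:2]\[CH:8]=[CH2:4]>>C1CC1[C@@H:1]1[CH2:4][CH:8]=[CH:2][CH:6]=[CH:5]1`. C1 carries a cyclopropyl group and one hydrogen, and that group is the single substituent on the chain. C4, at the other end of the chain, is a bare methylene, and C5, C6, C2 and C8 each carry one hydrogen. The step drawn here, read from left to right, is a 6 pi electrocyclic ring closure.

The reactant is a cyclopropyl-substituted hexatriene, with three double bonds in a row: C5-C1, C2-C6 and C4-C8. The single bonds C6-C5 and C8-C2 link them. As drawn, the middle double bond, C2-C6, is cis, with C5 and C8 on the same side of it. The double bond C5-C1 is trans, with the cyclopropyl group and C6 on opposite sides of it.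

The two chain ends join: C4-C1 forms, and it is the one new sigma bond of the step. No bond breaks outright. C5-C1 drops to a single bond. C2-C6 drops to a single bond. C4-C8 drops to a single bond. C6-C5 rises to a double bond. C8-C2 rises to a double bond. None of the bonds of the cyclopropyl group changes, and each carbon keeps the hydrogens it had, so reactant and product are isomers.

What is new in the product is a six-membered carbon ring, a cyclohexadiene. C1 is now a ring carbon bearing the cyclopropyl group and one hydrogen, and it is a stereocentre, drawn with one configuration. C4 is now a ring methylene.

Both barriers are electronic energies in the gas phase, counted from the reactant at its lowest located minimum, on geometries from B3LYP-D3(BJ)/def2-SVP. This step's barrier is 31.4 kcal/mol at M06-2X/def2-TZVP and 30.8 kcal/mol at ωB97M-V/def2-TZVP: it moves by -0.6 kcal/mol. In its class, 171 steps computed alike, the same change comes to -0.4 kcal/mol in the median and to between -1.0 kcal/mol and +0.2 kcal/mol in eight of ten: this step lies inside that span. The class's median move, -0.4 kcal/mol, is small: what counts on a next step of this class computed alike is the allowance: the barrier at M06-2X/def2-TZVP with the median added came within 0.6 kcal/mol of the barrier at ωB97M-V/def2-TZVP in eight of ten or more of these steps. This step's own sum, 31.0 kcal/mol, misses its barrier at ωB97M-V/def2-TZVP by 0.2 kcal/mol: within the allowance.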